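Question: what does the phrase "the barrier" mean for the rearrangement `Clc1cccc(/[CH:9]=[CH:7]\[CH2:3][O:4][CH:1]=[CH2:5])c1>>Clc1cccc([C@H:9]([CH2:5][CH:1]=[O:4])[CH:7]=[CH2:3])c1`, and from which starting point and at which level is it counted?

Answer. The reactant `[CH2:5]=[CH:1][O:4][CH2:3]/[CH:7]=[CH:9]\c1cccc(Cl)c1` is one molecule. Its ether oxygen O4 carries a vinyl group, C1 and C5, on one side and the methylene carbon C3 on the other. C3 is bonded to C7, C7 is doubly bonded to C9, and C9 bears the chlorophenyl ring. In the product `[CH2:3]=[CH:7][C@@H:9]([CH2:5][CH:1]=[O:4])c1cccc(Cl)c1` the aryl-bearing C9 is a stereocentre joined to C5, C1 and O4 make up an aldehyde, and C7 and C3 make up a terminal vinyl group. One bond forms, C5-C9, and one bond breaks, O4-C3. C1-O4 rises to a double bond and C3-C7 rises to a double bond. C5-C1 drops to a single bond and C7-C9 drops to a single bond. At the transition state the reacting atoms form a ring of six atoms, in the boat shape.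

How high does this saddle point lie, and above what? A convention comes before any energy: what follows is electronic energy at ωB97M-V/def2-TZVP on geometries from B3LYP-D3(BJ)/def2-SVP in the gas phase wherever nothing else is named, with each barrier counted from the reactant at its lowest located minimum. On that convention the calculation gives a barrier in electronic energy above the reactant at its lowest located minimum at ωB97M-V/def2-TZVP//B3LYP-D3(BJ)/def2-SVP in the gas phase that comes to 40.8 kcal/mol.

The starting point of the count comes next. The minimum at the reactant end of the path is a starting point of its own, and for it the computed value is a barrier in electronic energy above the minimum at the reactant end of the path at ωB97M-V/def2-TZVP//B3LYP-D3(BJ)/def2-SVP in the gas phase that comes to 40.5 kcal/mol.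

What do other levels give on the same geometries? Side by side, keeping the structures of the saddle point and of the minima on both sides as B3LYP-D3(BJ)/def2-SVP gave them, the barrier in electronic energy above the reactant at its lowest located minimum in the gas phase is 34.0 kcal/mol at B3LYP-D3(BJ)/def2-SVP, 37.7 kcal/mol at PBE0-D3(BJ)/def2-SVP, 39.4 kcal/mol at ωB97X-D/6-311+G(d,p), 40.3 kcal/mol at ωB97X-D/def2-TZVP and 40.8 kcal/mol at ωB97M-V/def2-TZVP. Each shift is then taken against the level of the geometry itself. For one functional, set against B3LYP-D3(BJ)/def2-SVP, PBE0-D3(BJ)/def2-SVP//B3LYP-D3(BJ)/def2-SVP raises the barrier, counted from the reactant at its lowest located minimum, by 3.7 kcal/mol, both in electronic energy in the gas phase. With another functional, set against B3LYP-D3(BJ)/def2-SVP, ωB97X-D/6-311+G(d,p)//B3LYP-D3(BJ)/def2-SVP raises the barrier, counted from the reactant at its lowest located minimum, by 5.3 kcal/mol, both in electronic energy in the gas phase. In its other basis, set against B3LYP-D3(BJ)/def2-SVP, ωB97X-D/def2-TZVP//B3LYP-D3(BJ)/def2-SVP raises the barrier, counted from the reactant at its lowest located minimum, by 6.3 kcal/mol, both in electronic energy in the gas phase.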